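Start with what is drawn: `C/[CH:2]=[CH:3]/[CH:5]=[CH2:9].C1COC([CH:4]=[O:8])O1>>C[C@H:2]1[CH:3]=[CH:5][CH2:9][C@@H:4](C2OCCO2)[O:8]1`. Here the diene `[CH2:9]=[CH:5]/[CH:3]=[CH:2]/C` meets the aldehyde `[O:8]=[CH:4]C1OCCO1`, whose carbonyl carbon C4 carries an acetal ring. The second member swaps the diene for `[CH2:9]=[CH:5]/[CH:3]=[CH:2]/SC`, and the aldehyde stays as it is. The one difference is the group on C2: a methyl group in one member, a methylthio group in the other. That group sits directly on a reacting atom. C2 gains a bond to O8, C9 at the other end of the diene gains a bond to C4, and both bonds form in the same step.

What can a group on C2 do to the barrier? A forecast made from the structures alone comes before any number. The forecaster reasoned that the aldehyde would be the electrophilic partner. It reasoned that the barrier would depend on how well the diene gives electron density to that aldehyde. The forecaster judged the methyl group a weak donor. It thought the methylthio group a considerably stronger one, with the sulfur lone pair conjugating directly with the diene. It expected sulfur to accommodate the partial positive charge that would develop on C2. The forecaster expected the methylthio diene to have the lower barrier, by a moderate margin.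

The setting, unless another is named: electronic energy, ωB97M-V/def2-TZVP//B3LYP-D3(BJ)/def2-SVP, the gas phase, with a barrier measured from the separated molecules. The blind forecast that the methylthio member would have the lower barrier holds: the barrier in electronic energy above the separated molecules at ωB97M-V/def2-TZVP//B3LYP-D3(BJ)/def2-SVP in the gas phase for the methylthio member, 13.6 kcal/mol, is lower than that for the methyl member, 16.4 kcal/mol. On the size of the gap, the blind forecast of 2.5 kcal/mol for the gap by which the methylthio member would lie below the other, both barriers taken in electronic energy above the separated molecules at ωB97M-V/def2-TZVP//B3LYP-D3(BJ)/def2-SVP in the gas phase, came out 0.3 kcal/mol too small, which counts as a hit. The barrier in electronic energy above the separated molecules at ωB97M-V/def2-TZVP//B3LYP-D3(BJ)/def2-SVP in the gas phase of the methyl member lies 2.8 kcal/mol above that of the methylthio member.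

A gap in energy leaves open what the two saddle points look like. By bond order is meant the Wiberg bond order in the IAO basis, by charge the IAO charge, at B3LYP-D3(BJ)/def2-SVP. The group sits on C2. How long is the bond closing at that atom? C2-O8 at the transition state of the methylthio member, 2.32 Å, is longer than that bond at the transition state of the methyl member, 2.16 Å. What charges do the two ends of that bond carry? On the carbon, the charge on C2 at the transition state of the methyl member, 0.02 e, is more positive than that at the transition state of the methylthio member, -0.15 e. On the oxygen, the charge on O8 at the transition state of the methylthio member, -0.54 e, is more negative than that at the transition state of the methyl member, -0.50 e. And the two atoms of the other forming bond? The two members are about the same in the charge on C9 and the charge on C4, all at the transition state. That leaves the length of the other forming bond. C9-C4 at the transition state of the methyl member, 1.98 Å, is longer than that bond at the transition state of the methylthio member, 1.91 Å.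

Which bond has come further inside each member? At the transition state of the methylthio member, C2-O8 is less advanced than C9-C4. At the transition state of the methyl member, C2-O8 is less advanced than C9-C4. Where do the saddle points stand on the path? The transition state is early in both members. Where does the step end, once both bonds are made? The reaction energy in electronic energy between the separate, relaxed molecules of the two sides at ωB97M-V/def2-TZVP//B3LYP-D3(BJ)/def2-SVP in the gas phase for the methyl member, -33.7 kcal/mol, is lower than that for the methylthio member, -32.1 kcal/mol. Does the comparison of barriers depend on the energy method? Read at the geometry's own level, the barrier in electronic energy above the separated molecules at B3LYP-D3(BJ)/def2-SVP in the gas phase for the methylthio member, 6.8 kcal/mol, is lower than that for the methyl member, 10.5 kcal/mol.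

Does the C9-C4 distance at the transition state go along with the barrier here?
In this pair the lower barrier in electronic energy above the separated molecules at ωB97M-V/def2-TZVP//B3LYP-D3(BJ)/def2-SVP in the gas phase goes with the shorter C9-C4 distance at the transition state.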